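What sits at the reacting atoms? The step as drawn is `COC(=O)[CH2:5][C:3]1([N+:7](C)(C)[O-:8])CCC1>>COC(=O)[CH:5]=[C:3]1CCC1.C[N:7](C)[OH:8]`.

As drawn, from left to right, this step is a Cope elimination.

What is on the left? A single molecule, `COC(=O)[CH2:5][C:3]1([N+:7](C)(C)[O-:8])CCC1`. It contains a cyclobutane ring. C3 is a member of that ring and carries the amine oxide group, with a formal positive charge on N7 and a formal negative charge on O8; two methyl groups complete the nitrogen. C5 stands next to C3, outside the ring. It carries the methyl ester group and two hydrogens, of which H5 is the one that reacts.

What is on the right? Two molecules. One is `COC(=O)[CH:5]=[C:3]1CCC1`, an unsaturated ester with a double bond between C5 and C3, and C3 is the ring end of that double bond. The other is `C[N:7](C)[OH:8]`, a dimethylhydroxylamine, where neither N7 nor O8 bears a formal charge.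

Which bonds are new, and which are gone? H5-O8 is the new bond. H5-C5 breaks. C3-N7 breaks as well, and it is the one link between the parts that become the two product molecules. C5-C3 rises to a double bond. The two bonds that break end at neighbouring carbons, C5 and C3.

Each reaction energy is the difference between the separate, relaxed molecules of the two sides: what the product side has, less what the reactant side has; throughout this class one molecule becomes two; a single level serves throughout, B3LYP-D3(BJ)/def2-SVP in the gas phase, for geometries and harmonic frequencies too; 298.15 K, every species an ideal gas at 1 atm.

The electronic reaction energy of this step, 4.3 kcal/mol, becomes -14.8 kcal/mol in free energy: the correction amounts to -19.1 kcal/mol.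

The entropy term alone comes to -16.1 kcal/mol: two molecules move and turn freely where one did, and what was vibration is now free motion; zero-point energy and thermal enthalpy make up the other -3.0 kcal/mol of the correction.

For the 8,144 computed steps of whatever class in which one molecule becomes two, the largest with 24 non-hydrogen atoms, the correction has a median of -15.1 kcal/mol, and four in five lie between -17.1 kcal/mol and -13.3 kcal/mol; where no class is known, take 15.1 kcal/mol off the electronic reaction energy and keep a margin of 2.0 kcal/mol. The margin is too narrow for some kinds of splitting, though, which take off about 18 kcal/mol.

The 66 steps counted for this class have their median correction at -17.1 kcal/mol, and four in five of the corrections lie between -18.4 kcal/mol and -16.2 kcal/mol; the step told here stands under that range.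

To estimate the reaction energy in free energy of a further step of this class, take 17.1 kcal/mol off its electronic reaction energy and allow 1.3 kcal/mol (how far that range reaches from its median); it is the correction's spread that the margin measures: how accurate the reaction energy is at this level is another matter.

Here the rule by the count of molecules yields -10.8 kcal/mol and the calculation -14.8 kcal/mol: a gap of 4.0 kcal/mol, outside that rule's margin of 2.0 kcal/mol.

The class's rule yields 4.3 kcal/mol less 17.1 kcal/mol, that is -12.8 kcal/mol, and leaves 2.0 kcal/mol to the computed -14.8 kcal/mol: outside the class's margin of 1.3 kcal/mol; here the class's rule comes nearer.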